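`CC(C)/[CH:5]=[S+:8]/[O-:6].O=[N+]([O-])c1ccc([C:9]#[CH:4])cc1`

Ring of five atoms to keep in view: C5, S8, O6, C4, C9. Three of them come from one molecule and two from the other.

The three-atom chain C5, S8, O6 belongs to `CC(C)/[CH:5]=[S+:8]/[O-:6]`. C5 is double-bonded to S8, S8 carries the formal positive charge, and O6, at the end of the chain, carries the formal negative charge. C5 bears one hydrogen and an isopropyl group, and that group is drawn trans to O6 across the double bond. S8 and O6 bear no further groups.

The other two atoms belong to `O=[N+]([O-])c1ccc([C:9]#[CH:4])cc1`, where C9 and C4 are the two ends of a triple bond. C4 is the terminal carbon and bears a hydrogen. C9 is the substituted carbon, attached directly to a benzene ring, and that ring has a nitro group para to the attachment.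

Now what happens at these atoms. C5-C9 forms, joining the isopropyl-bearing carbon to the aryl-bearing carbon. O6-C4 forms at the other side, joining the oxygen to the terminal carbon. C5-S8 drops to a single bond, and C9-C4 drops to a double bond. O6 is attached to S8 by a single line on both sides of the arrow, and the formal charges are gone in the product.

The product is `CC(C)[C@H:5]1[S:8][O:6][CH:4]=[C:9]1c1ccc([N+](=O)[O-])cc1`, a neutral five-membered ring that runs sulfur, oxygen, then three carbons. The isopropyl group ends up on C5, now a ring carbon with four single bonds, which still bears its hydrogen and is drawn as a defined stereocentre. The nitrophenyl group ends up on C9, the ring neighbour of C5. C4 keeps its hydrogen and sits between O6 and C9. S8 has just two neighbours, C5 and O6.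

As drawn, this reaction is a 1,3-dipolar cycloaddition of a sulfine (a thiocarbonyl oxide) to an alkyne; a card of that class is counted over 49 such reactions that we have computed ourselves, each with a path that joins its two ends; all of them are computed here along the path that bonds the substituted carbon of the alkyne to the carbon end of the dipole, and vary in the group trans to the oxygen on the thiocarbonyl S-oxide's hydrogen-bearing carbon and in the group on the triple bond; the card was counted without this reaction, of which the same holds. Energies are electronic energies at ωB97M-V/def2-TZVP//B3LYP-D3(BJ)/def2-SVP in the gas phase; a barrier counts from the separated molecules. From 14.8 kcal/mol to 23.4 kcal/mol run the middle eight tenths of the card's barriers; their median, 16.8 kcal/mol, is what the card estimates for this reaction. As an estimate for a member left out, the median of the others has a mean absolute error of 2.6 kcal/mol; for 53% of the members it lies within two kcal/mol. This reaction's calculated barrier is 20.2 kcal/mol. That lies inside the span of the card's middle eight tenths. At 3.4 kcal/mol too low, the estimate's miss is larger than the card's mean error of 2.6 kcal/mol. At the saddle point, C5-C9: between 2.29 Å and 2.43 Å in eight of ten of the card's reactions, 2.35 Å in their median, which is the estimate, 2.46 Å in the calculation, 0.11 Å apart; O6-C4: between 1.92 Å and 2.09 Å in eight of ten of the card's reactions, 2.02 Å in their median, which is the estimate, 1.89 Å in the calculation, 0.13 Å apart. Of the two forming bonds, estimate and calculation have the same one as the longer: C5-C9. As judged by how far its bonds have changed, the saddle point is early.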